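`C/[N+:10]([CH2-:8])=[CH:2]/[C:6](C)=[O:9].Cl[C:5]#[CH:1]>>C[N:10]1[CH2:8][C:5](Cl)=[CH:1][C@H:2]1[C:6](C)=[O:9]`

`C/[N+:10]([CH2-:8])=[CH:2]/[C:6](C)=[O:9].CO[C:5]#[CH:1]>>CO[C:5]1=[CH:1][C@H:2]([C:6](C)=[O:9])[N:10](C)[CH2:8]1`

The two reactions shown share their class: either one, taken from left to right as drawn, is a 1,3-dipolar cycloaddition of an azomethine ylide to an alkyne.

The chloro member and the methoxy member start from the same ylide. Its methylene end, C8, carries the negative charge and sits on N10. N10 carries the positive charge, a methyl group and a double bond to C2, and C2 bears an acetyl group made up of C6, O9 and a methyl group. The other molecule on the left-hand side is a terminal alkyne, with a triple bond C1-C5 and a hydrogen on C1. On the right-hand side of each reaction stands one neutral molecule with a five-membered ring that holds one nitrogen. That side has two bonds the left-hand side lacks: C2-C1 and C8-C5. No bond breaks as drawn. C1-C5 is a double bond on the right-hand side, and the double bond at N10 is a single bond there, with both formal charges gone. The one group that is changed stands on C5: a chlorine atom in the chloro member, and a methoxy group, bonded through its oxygen, in the methoxy member. On the left-hand side it sits on an alkyne carbon, on the right-hand side on a ring carbon. In both places that carbon is an atom whose bonds change, one end of C8-C5 and of C1-C5.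

Structures are not part of the comparison: reactants and products are the gas-phase ones in both media; a difference of 1.0 kcal/mol or less is too close to call; above that, the lower reaction energy is the more negative or less positive one; one definition serves both members: right-hand side less left-hand side, taken between the separate, relaxed molecules of the two sides; what is compared throughout is the electronic reaction energy at B3LYP-D3(BJ)/def2-SVP.

Taken in the gas phase, the reaction energy is -75.4 kcal/mol in the chloro member's case and -78.8 kcal/mol in the methoxy member's, so that the methoxy member lies 3.4 kcal/mol lower.

The chloro member has a reaction energy of -70.5 kcal/mol in a conductor-like polarizable continuum model of acetonitrile, the methoxy member one of -72.8 kcal/mol: the methoxy member is lower in reaction energy by 2.3 kcal/mol.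

On paper, the methoxy member's reaction forwards and the chloro member's backwards add up to an exchange, whose energy is the methoxy member's reaction energy less the chloro member's.

As the medium changes, the chloro member's reaction energy shifts by +4.9 kcal/mol, the methoxy member's by +6.0 kcal/mol; the difference reads -3.4 kcal/mol in the gas phase and -2.3 kcal/mol in the conductor-like model of acetonitrile and so changes by 1.1 kcal/mol.

Within the class (545 counted pairs from 374 reactions), this change of medium shifts a reaction energy by 4.2 kcal/mol and the difference within a pair by 0.8 kcal/mol, median sizes; in eight pairs out of ten the difference changes by at most 1.5 kcal/mol; of 468 pairs with a lower member in the gas phase, that member is still the lower in the conductor-like model of acetonitrile in 444, the other one in none, and the call is too close in 24; that count includes this pair.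

For one more pair from the class, estimate the difference in the conductor-like model of acetonitrile by the one in the gas phase; eight times out of ten the two lie within 1.5 kcal/mol; of the 468 ranked pairs the ranking survives in 444; the 0.8 kcal/mol of a difference compares with 4.2 kcal/mol for a reaction energy on its own: at least double; the 1.5 kcal/mol reflects how the differences scatter, not how accurate the continuum model is.

The rule, applied to this pair, misses by 1.1 kcal/mol, within the 1.5 kcal/mol allowed; the ranking is the same both times: the methoxy member lies lower in the gas phase and in the conductor-like model of acetonitrile.

How often such an estimate holds was counted on some computed cases of the class; for further cases it may hold less often.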